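`C[C:7]([CH3:10])=[C:3](C)[CH-:4][N+:6]#[C:8]C#N>>C[C:7](=[CH2:10])/[C:3](C)=[CH:4]\[N:6]=[CH:8]\C#N`

`COC[C:8]#[N+:6][CH-:4][C:3](C)=[C:7](C)[CH3:10]>>COC/[CH:8]=[N:6]/[CH:4]=[C:3](/C)[C:7](C)=[CH2:10]`

Each of the two reactions drawn here, read from left to right, is a [1,6] shift of hydrogen from a methyl group, cis to the dipole on the far carbon of the vinyl group, to the nitrile carbon of a C-vinyl nitrile ylide, giving a 2-azatriene.

The single change between the two structures stands on C8: the cyano member carries a cyano group there, the methoxymethyl member a methoxymethyl group. Everything else in the two drawings is alike. Each reactant is an open chain with a formal minus charge on C4 and a formal plus charge on N6, and N6 is joined to C8 by a triple bond. C4 holds one hydrogen and is bonded to C3, which bears a methyl group and is double-bonded to C7. C7 bears two methyl groups, and one of them is the reacting one: its carbon is C10, and H10 is one of its hydrogens. In both members the H10-C10 bond breaks and the H10-C8 bond forms. As drawn, C10-C7 rises to a double bond, C3-C4 rises to a double bond, C7-C3 drops to a single bond, and N6-C8 drops to a double bond. The changed group sits directly on an atom that gains a bond, the carbon that receives H10. Each product is an uncharged open chain with three double bonds and a methylene end at C10, and its C8 holds the former H10 and the group.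

The barriers are given at B3LYP-D3(BJ)/def2-SVP, in the gas phase, all of them; which barrier is the lower is said only for gaps over 1.0 kcal/mol; one set of geometries, from B3LYP-D3(BJ)/def2-SVP, serves both kinds of energy, and the harmonic frequencies come from there too; a barrier means, for both members, the height above the reactant at its lowest located minimum; a free energy here means 298.15 K and an ideal gas at 1 atm for every molecule.

For the cyano member the barrier in electronic energy is 13.9 kcal/mol, for the methoxymethyl member it is 12.0 kcal/mol; the methoxymethyl member's is the lower by 1.9 kcal/mol.

In free energy the calculation gives 13.5 kcal/mol for the cyano member and 12.3 kcal/mol for the methoxymethyl member: the two lie 1.2 kcal/mol apart, and the methoxymethyl member has the lower barrier.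

Between electronic energy and free energy the two barriers move by -0.4 kcal/mol (the cyano member) and +0.3 kcal/mol (the methoxymethyl member); taken as the methoxymethyl member's barrier less the cyano member's, the gap is -1.9 kcal/mol in electronic energy and -1.2 kcal/mol in free energy, a move of 0.7 kcal/mol.

Taking the counted pairs of the class together, 123 pairs of 113 reactions, by size, the median move is 0.7 kcal/mol for a barrier and 0.3 kcal/mol for a gap, and eight gaps of ten move by 0.8 kcal/mol or less; the order that is called in electronic energy, in 40 pairs, stands in free energy in 30, is turned round in none and is too close to call in 10; this pair is among those counted.

For a further pair of this class, take the gap in electronic energy as the estimate of the gap in free energy, usually to within 0.8 kcal/mol; against a gap's 0.3 kcal/mol, a barrier's own median move is 0.7 kcal/mol: twice as much or more; none of these numbers says how accurate the harmonic treatment is.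

This pair's own move of the gap, 0.7 kcal/mol, lies within the 0.8 kcal/mol that covers eight cases of ten; and the order stands: the lower barrier is the methoxymethyl member's in electronic energy and in free energy.

How often such an estimate holds was counted on some computed cases of the class; for further cases it may hold less often.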